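Bonds to make and break, read off `CC(C)C/[CH:2]=[CH:3]/[CH2:9][N+:6](C)(C)[O-:1]>>CC(C)C[C@H:2]([CH:3]=[CH2:9])[O:1][N:6](C)C`: C2-O1 forms, C9-N6 breaks. The step drawn here, read from left to right, is a [2,3]-Meisenheimer rearrangement of an allylic amine oxide.

The reactant is a neutral molecule with two formal charges. N6 is a quaternary nitrogen, formally positive, carrying two methyl groups, the oxygen O1 and the methylene carbon C9. O1 has N6 as its one neighbour and is formally negative. C9 links N6 to the alkene carbon C3, and C3 is double-bonded to C2, with the two chains trans across C2-C3 as drawn. C2 carries a hydrogen and an isobutyl group; C3 carries a hydrogen. Alongside the two bonds above, C2-C3 drops to a single bond and C3-C9 rises to a double bond. In the product, C2 is a stereocentre bearing O1, the isobutyl group, a hydrogen and a vinyl group made up of C3 and C9. C9 is now a terminal methylene, N6 bears O1 and the two methyl groups, and neither N6 nor O1 has a formal charge.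

In the steps of this class one molecule passes through the saddle point; either barrier is a height above the reactant at its lowest located minimum; energies, harmonic frequencies and geometries are from B3LYP-D3(BJ)/def2-SVP, gas phase. Vibrations keep half a quantum each even at absolute zero: the zero-point energy; its change on the way to the saddle point goes into the barrier. This step's barrier is 11.9 kcal/mol in electronic energy and 10.1 kcal/mol with zero-point energy: a correction of -1.8 kcal/mol. With 91 of the class's steps counted the median correction is -1.5 kcal/mol; four in five range from -1.9 kcal/mol to -0.9 kcal/mol; the step told here lies inside that range. The electronic barrier of a further step, lowered by 1.5 kcal/mol, estimates the barrier with zero-point energy; the margin, 0.6 kcal/mol, was enough for at least four in five counted steps. For this step the median correction gives 10.4 kcal/mol, the computed barrier 10.1 kcal/mol: a gap of 0.3 kcal/mol, inside the margin. On the same geometries the more reliable ωB97M-V/def2-TZVP gives this step an electronic barrier of 21.0 kcal/mol.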